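`COC(=O)[C:3]([CH2:1][O:2][CH:7]=[CH2:4])=[CH2:6]>>COC(=O)[C:3](=[CH2:1])[CH2:6][CH2:4][CH:7]=[O:2]`

`C[C:3]([CH2:1][O:2][CH:7]=[CH2:4])=[CH2:6]>>C[C:3](=[CH2:1])[CH2:6][CH2:4][CH:7]=[O:2]`

The two reactions drawn here belong to one class: read from left to right, each is a Claisen-type [3,3]-sigmatropic rearrangement of an allyl vinyl or allyl aryl ether, sulfide or amine.

Both reactions run along the same open chain of six atoms, C6, C3, C1, O2, C7, C4, in which O2 links an allyl unit (C1, C3, C6) to a vinyl unit (C7, C4). Each reactant is an allyl vinyl ether, with its two double bonds at C3-C6 and C4-C7. In both, a new carbon-carbon bond, C4-C6, forms between the two ends of the chain, and O2-C1 breaks in the same step. C7-O2 and C1-C3 each rise to a double bond, while C4-C7 and C3-C6 each drop to a single bond. The one group that differs stands on C3, the middle atom of the allyl unit: the methoxycarbonyl member carries a methoxycarbonyl group there, the methyl member a methyl group. C3 is one of the six reacting atoms, yet neither C4-C6 nor O2-C1 ends on it; it is bonded directly to C6 and C1, which carry those two bonds, so the group sits next to both. Each product is an aldehyde: O2 is now the carbonyl oxygen on C7, and the chain C7, C4, C6, C3 ends in a double bond from C3 to the methylene C1, with the varied group still on C3.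

The energies in both media rest on the geometries optimised in the gas phase; no lower barrier is named where the two lie within 1.0 kcal/mol; the zero of both barriers is the reactant at its lowest located minimum; the kind of energy and the level stay the same throughout: electronic energy, at B3LYP-D3(BJ)/def2-SVP.

The methoxycarbonyl member comes to a barrier of 26.1 kcal/mol in the gas phase, the methyl member to one of 29.2 kcal/mol; the methoxycarbonyl member's is the lower by 3.1 kcal/mol.

The methoxycarbonyl member's barrier stands at 24.5 kcal/mol and the methyl member's at 27.8 kcal/mol in a conductor-like polarizable continuum model of acetonitrile: the two lie 3.3 kcal/mol apart, and the methoxycarbonyl member has the lower barrier.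

The methoxycarbonyl member's barrier moves by -1.6 kcal/mol from the gas phase to the conductor-like model of acetonitrile, the methyl member's by -1.4 kcal/mol; taken as the methyl member's barrier less the methoxycarbonyl member's, the gap is +3.1 kcal/mol in the gas phase and +3.3 kcal/mol in the conductor-like model of acetonitrile, a move of 0.2 kcal/mol.

Across 1,479 counted pairs of 1,517 reactions in this class, the same change of medium moves a barrier by 1.3 kcal/mol in the median and a pair's gap by 0.4 kcal/mol, sizes without sign; eight of ten gaps move by 1.0 kcal/mol or less; of the 855 pairs whose gap is called in the gas phase, the order in the conductor-like model of acetonitrile is the same in 730, the reverse in 1 and too close to call in 124; this pair is one of those counted.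

When a further pair of the class is taken up, the gap in the gas phase stands for the gap in the conductor-like model of acetonitrile, give or take 1.0 kcal/mol in eight cases of ten; a barrier by itself moves by 1.3 kcal/mol in the median, at least twice as far as a gap (0.4 kcal/mol); none of these numbers says how accurate the continuum model is.

Here the gap moves by 0.2 kcal/mol, which is within the allowance of 1.0 kcal/mol; the methoxycarbonyl member has the lower barrier in the gas phase and in the conductor-like model of acetonitrile alike: the order holds.

How often such an estimate holds was counted on some computed cases of the class; for further cases it may hold less often.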